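`C[C:4]1=[CH:1][S:7][C@@H:6]1Cl`

Student: What happens when this small sulfur ring opens, and what does it cost?

Tutor: How long has S7-C6 become by the time the ring gives way? Let us start from the drawing and work toward that: `C[C:4]1=[CH:1][S:7][C@@H:6]1Cl>>C/[C:4]([CH:1]=[S:7])=[CH:6]\Cl`.

The step drawn here, read from left to right, is a four-electron ring opening of a 2H-thiete.

The reactant holds a four-membered ring of three carbons and one sulfur. A methyl group sits on C4, a chlorine sits on C6, and C1 carries a hydrogen. Comparing the two sides, S7-C6 breaks, and no new bond forms between atoms that were apart. The drawing then asks for three changes in the remaining skeleton: S7-C1 rises to a double bond, C4-C6 rises to a double bond, and C1-C4 drops to a single bond. Does the top of the path sit nearer one end, and how far has each of these bonds moved there?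

Take the breaking bond. The optimised structures have S7-C6 at 1.88 Å at the reactant end of the path and S7-C6 at 2.44 Å at the transition state. To follow the electrons as well, note that bond orders are Wiberg bond orders in the IAO basis and charges are IAO charges, at B3LYP-D3(BJ)/def2-SVP. How far has the breaking bond come? The saddle point carries S7-C6 with a bond order of 0.56 at the transition state, and S7-C6 has covered 49% of the way to its product bond order. What about the three bonds of the skeleton? The computed values are S7-C1 with a bond order of 1.37, C4-C6 with a bond order of 1.27 and C1-C4 with a bond order of 1.53. Where does that place the saddle point between the two ends? This is a central transition state. Is there any halt on the way? The path has a single stage.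

What happens to the charge on sulfur as it parts from carbon? The path takes us from S7 with a charge of 0.11 e at the reactant end of the path to S7 with a charge of -0.05 e at the transition state. At the carbon end, it runs from C6 with a charge of -0.15 e at the reactant end of the path to C6 with a charge of -0.09 e at the transition state.

Now for the cost. Before any energy, here the level is ωB97M-V/def2-TZVP//B3LYP-D3(BJ)/def2-SVP in the gas phase, energies are told in electronic energy and a barrier is measured from the reactant at its lowest located minimum, save where something else is named. How high is the top of the path, and how much does the choice of functional matter? One set of structures, the saddle point and the minima on both sides as optimised at B3LYP-D3(BJ)/def2-SVP, gives a barrier in electronic energy above the reactant at its lowest located minimum in the gas phase of 18.2 kcal/mol at B3LYP-D3(BJ)/def2-SVP, 18.9 kcal/mol at B3LYP-D3(BJ)/def2-TZVP, 24.6 kcal/mol at M06-2X/def2-TZVP, 24.4 kcal/mol at ωB97X-D/6-311+G(d,p) and 25.1 kcal/mol at ωB97M-V/def2-TZVP. And where does the step end? The open chain comes out with a reaction energy of -5.0 kcal/mol between the reactant and the product, each at its lowest located minimum, in electronic energy at ωB97M-V/def2-TZVP//B3LYP-D3(BJ)/def2-SVP in the gas phase.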